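Let us begin with what the forecaster could see: the two structures, the bonds that change, the level, the medium and the question put to it. It saw no number of the calculation. So we put the same things on the board, and the reaction as drawn goes up first: `c1ccc([N+:9](=[CH2:7])[O-:6])cc1.CNC(=O)[CH:3]=[CH2:4]>>CNC(=O)[C@H:3]1[CH2:7][N:9](c2ccccc2)[O:6][CH2:4]1`.

The step drawn here, read from left to right, is a 1,3-dipolar cycloaddition of a nitrone to an alkene.

Partner A is `[CH2:7]=[N+:9]([O-:6])c1ccccc1`, which bears O6, C7 and N9, and partner B is `[CH2:4]=[CH:3]C(=O)NC`, which bears C3 and C4. Let us read the drawing slowly. In partner A the nitrogen N9 carries the phenyl group, the oxygen O6 and the methylene carbon C7, with a formal positive charge on N9 and a formal negative charge on O6. In partner B, C3 bears the methylcarbamoyl group and C4 is the terminal methylene. Two bonds form, C7-C3 and O6-C4. C7-N9 drops to a single bond, and C3-C4 drops to a single bond as well. The product is a five-membered ring with its nitrogen and oxygen side by side.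

What can a person make of this with structures alone? The forecaster reasoned that partner A would act as the nucleophilic partner. It reasoned that the largest orbital coefficients should pair O6 with C4. The forecaster expected C7 to have the harder approach to the substituted carbon C3, and it judged that C7-C3 would be the longer of the two forming bonds. The forecaster judged that the amide would be only a moderate activator. It expected the complex of the two partners to lower the reference for the barrier. The forecaster pictured an early transition state, with both forming bonds still well beyond their final lengths. It guessed one figure for the barrier and one for each forming bond.

Now we turn to the calculation, and to the endo transition state, in which the amide carbonyl group is s-trans to the reacting C3-C4 double bond. The path has a single stage, and the saddle point on it has a single imaginary frequency of 375i cm-1.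

Take the carbon-carbon contact, where the optimised structure has C7-C3 measuring 2.20 Å at the transition state. The forecast of 2.30 Å for C7-C3 came out 0.10 Å too long, which counts as a hit.

At the other end of the ring-to-be we write down O6-C4 measuring 2.12 Å. The forecast of 2.10 Å for O6-C4 came out 0.02 Å too short, which counts as a hit.

For scale, the board also gets C7-C3 measuring 1.56 Å at the product end of the path and O6-C4 measuring 1.44 Å. In the motion across the saddle, C7-C3 makes up 60% of the stretching of the two forming bonds in the imaginary mode, while O6-C4 makes up 40% of the stretching of the two forming bonds in the imaginary mode.

Lengths are one ruler, and we want a second one. Charges are IAO charges and bond orders are Wiberg bond orders in the IAO basis, at B3LYP-D3(BJ)/def2-SVP. With that agreed, the saddle point carries C7-C3 with a bond order of 0.36 at the transition state and O6-C4 with a bond order of 0.35. The two double bonds of the drawing have their say as well, with C7-N9 with a bond order of 1.36 and C3-C4 with a bond order of 1.51. How far along is the whole event? On average the two forming bonds stand at 37% of their change in bond order, and the calculation adds a synchronicity of 1.00 at the transition state. The blind forecast that the transition state would be early holds: the saddle point is early.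

The charges come next, one atom at a time. We write -0.51 e on O6 at the reactant end of the path beside -0.43 e on O6 at the transition state. Under them go -0.28 e on C4 at the reactant end of the path and -0.21 e on C4 at the transition state. Between the partners, the frontier orbitals offer a gap of 5.1 eV from the HOMO of partner A to the LUMO of partner B at B3LYP-D3(BJ)/def2-SVP and a gap of 5.3 eV from the HOMO of partner B to the LUMO of partner A at B3LYP-D3(BJ)/def2-SVP.

That leaves the energies, and we should agree on their terms. What follows is electronic energy at ωB97M-V/def2-TZVP on geometries from B3LYP-D3(BJ)/def2-SVP in the gas phase, with each barrier counted from the complex of the two partners, wherever nothing else is named. We start with the two ends of the path, where the calculation has a -28.4 kcal/mol reaction energy between the minima at the two ends of the path, in electronic energy at ωB97M-V/def2-TZVP//B3LYP-D3(BJ)/def2-SVP in the gas phase.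

The last line on the board is the height of the pass itself, a barrier that comes to 15.9 kcal/mol above the complex of the two partners, in electronic energy at ωB97M-V/def2-TZVP//B3LYP-D3(BJ)/def2-SVP in the gas phase. The blind forecast of 15.0 kcal/mol for the barrier in electronic energy above the complex of the two partners at ωB97M-V/def2-TZVP//B3LYP-D3(BJ)/def2-SVP in the gas phase came out 0.9 kcal/mol too low, which counts as a hit.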